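Which bonds have to be made and which have to be broken in this step? Here it is, as drawn: `O=[C:2]=[CH:9]/[CH:6]=[C:4](/c1ccc(C(F)(F)F)cc1)[CH:7]=[CH2:8]>>O=[C:2]1[CH2:8][CH:7]=[C:4](c2ccc(C(F)(F)F)cc2)[CH:6]=[CH:9]1`. Read the two sides against each other, atom by atom, and start on the left. The chain runs from the oxygen through C2, C9, C6 and C4 to C7 and C8. C2 carries the oxygen and a double bond to C9, which makes it a ketene carbon. C6 and C4 are doubly bonded, and so are C7 and C8, with C8 as the methylene end of the chain. C9-C6 and C4-C7 are single bonds on this side. C4 also carries the benzene ring with its trifluoromethyl group, and that ring stays the same on both sides.

Now the right side. One bond forms: C2-C8, so the chain closes on itself. No bond breaks outright. C2-C9 drops to a single bond. C6-C4 drops to a single bond, and so does C7-C8. C9-C6 rises to a double bond, and C4-C7 rises to a double bond. No hydrogen changes its carbon. The product as drawn holds a six-membered ring.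

As drawn, from left to right, this step is a six-electron ring closure of a dienylketene to a cyclohexa-2,4-dienone.

What is open, then? Where along the path does the transition state lie? How high is it? In how many stages do the bonds change? And how long is C2-C8 near the far end of the stretch in which they change?

You need two conventions for the answers. The level is B3LYP-D3(BJ)/def2-SVP in the gas phase and the energies are given in electronic energy, unless something else is named; a barrier is counted from the minimum at the reactant end of the path. By bond order is meant the Wiberg bond order in the IAO basis.

Now walk along the path from the reactant end, and keep your eye on the one new bond, C2-C8. 3% into the stretch of the path in which the bonds change, the electronic energy at B3LYP-D3(BJ)/def2-SVP in the gas phase stands at 3.0 kcal/mol above the minimum at the reactant end of the path; C2-C8 is 2.55 Å long (bond order 0.08).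

Next comes the top of the climb. Where does it lie? The transition state comes at 39% of the stretch of the path in which the bonds change. What kind of transition state is that? Judged by how far the bond changes have come, the transition state is early. And how high is it? The calculation gives a 6.9 kcal/mol barrier in electronic energy above the minimum at the reactant end of the path at B3LYP-D3(BJ)/def2-SVP in the gas phase. Right beside it stands a 10.7 kcal/mol barrier in electronic energy above the minimum at the reactant end of the path at ωB97M-V/def2-TZVP//B3LYP-D3(BJ)/def2-SVP in the gas phase.

You have the height, so turn to the bonds. In how many stages do they change? Along the path the bonds change in one stage. And where does the new bond reach the middle of its change? C2-C8 is half changed at 55% of the stretch of the path in which the bonds change.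

Now move to the far side of the saddle point and look at the same two carbons once again. 97% into the stretch of the path in which the bonds change, the electronic energy at B3LYP-D3(BJ)/def2-SVP in the gas phase stands at 20.4 kcal/mol below the minimum at the reactant end of the path; C2-C8 is 1.63 Å long (bond order 0.91). The point at 97% of that stretch is not the path's end: its energy stands 7.4 kcal/mol above the minimum at the product end of the path. The step as a whole has a reaction energy in electronic energy between the minima at the two ends of the path at B3LYP-D3(BJ)/def2-SVP in the gas phase that comes to -27.8 kcal/mol.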